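`CC[C:2]([CH:1]=[CH2:5])=[CH2:6].Clc1ccccc1[CH:4]=[O:9]`

Start with what sits around the reacting atoms. On the diene, the ethyl group stands on C2, right beside the methylene end C6. The other methylene end, C5, hangs on C1, which carries one hydrogen. On the aldehyde, C4 bears a hydrogen and a benzene ring with a chlorine on the ring position next to the point of attachment, and O9 is double-bonded to C4. The step as drawn is `CC[C:2]([CH:1]=[CH2:5])=[CH2:6].Clc1ccccc1[CH:4]=[O:9]>>CC[C:2]1=[CH:1][CH2:5][C@H:4](c2ccccc2Cl)[O:9][CH2:6]1`. Two bonds form, C5-C4 and C6-O9. C1-C2 rises to a double bond. C5-C1 drops to a single bond, C2-C6 drops to a single bond, and C4-O9 drops to a single bond.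

The step drawn here, read from left to right, is a hetero-Diels-Alder reaction of a diene with a heterodienophile.

How high is the climb to the saddle point? And is that one number, or does it move with the kind of energy, the method and the surroundings?

To have a common footing: unless something else is named, an energy here is an electronic energy at ωB97M-V/def2-TZVP on geometries from B3LYP-D3(BJ)/def2-SVP in the gas phase and a barrier is counted from the separated molecules. On that footing the step has a barrier that comes to 23.7 kcal/mol above the separated molecules, in electronic energy at ωB97M-V/def2-TZVP//B3LYP-D3(BJ)/def2-SVP in the gas phase.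

Now the kinds of energy, one at a time. Zero-point energy is the vibrational energy a molecule holds even at the bottom of its potential well. With that term included, the step has a barrier that comes to 25.3 kcal/mol above the separated molecules, in electronic energy with zero-point energy at ωB97M-V/def2-TZVP//B3LYP-D3(BJ)/def2-SVP in the gas phase. Enthalpy comes next, with a barrier that comes to 24.5 kcal/mol above the separated molecules, in enthalpy at ωB97M-V/def2-TZVP//B3LYP-D3(BJ)/def2-SVP in the gas phase. Free energy is the figure a synthetic chemist tends to ask for, and the calculation puts it at a barrier that comes to 38.5 kcal/mol above the separated molecules, in free energy (harmonic, 1 atm) at ωB97M-V/def2-TZVP//B3LYP-D3(BJ)/def2-SVP in the gas phase. A different handling of the low modes gives a barrier that comes to 39.7 kcal/mol above the separated molecules, in free energy (low modes after Grimme, 1 atm) at ωB97M-V/def2-TZVP//B3LYP-D3(BJ)/def2-SVP in the gas phase. A change of standard state gives a barrier that comes to 36.6 kcal/mol above the separated molecules, in free energy (harmonic, 1 M) at ωB97M-V/def2-TZVP//B3LYP-D3(BJ)/def2-SVP in the gas phase. With both changes in place, the step has a barrier that comes to 37.8 kcal/mol above the separated molecules, in free energy (low modes after Grimme, 1 M) at ωB97M-V/def2-TZVP//B3LYP-D3(BJ)/def2-SVP in the gas phase.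

Next, keep the geometries as they are and swap the method. On the geometries optimised at B3LYP-D3(BJ)/def2-SVP, the saddle point's and those of the minima on both sides, the barrier in electronic energy above the separated molecules in the gas phase comes to 17.8 kcal/mol at B3LYP-D3(BJ)/def2-SVP, 20.3 kcal/mol at M06-2X/6-31G(d), 23.9 kcal/mol at M06-2X/def2-TZVP, 21.5 kcal/mol at ωB97X-D/def2-SVP and 23.7 kcal/mol at ωB97M-V/def2-TZVP. Set against the method behind the geometries, in electronic energy in the gas phase, the change from B3LYP-D3(BJ)/def2-SVP to M06-2X/6-31G(d)//B3LYP-D3(BJ)/def2-SVP raises the barrier, counted from the separated molecules, by 2.5 kcal/mol. The second method on the list compares like this: in electronic energy in the gas phase, the change from B3LYP-D3(BJ)/def2-SVP to M06-2X/def2-TZVP//B3LYP-D3(BJ)/def2-SVP raises the barrier, counted from the separated molecules, by 6.1 kcal/mol. For the remaining one, in electronic energy in the gas phase, the change from B3LYP-D3(BJ)/def2-SVP to ωB97X-D/def2-SVP//B3LYP-D3(BJ)/def2-SVP raises the barrier, counted from the separated molecules, by 3.7 kcal/mol.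

Last come the surroundings. The barrier, counted from the separated molecules, moves by 0.6 kcal/mol on the way from the gas phase into a conductor-like polarizable continuum model of toluene, at B3LYP-D3(BJ)/def2-SVP, in electronic energy: the two values count as about the same. Next, the barrier, counted from the separated molecules, moves by 0.9 kcal/mol on the way from the gas phase into the SMD (solvation model based on density) continuum model of toluene, at B3LYP-D3(BJ)/def2-SVP, in electronic energy: the two values count as about the same. Then, the barrier, counted from the separated molecules, moves by 0.8 kcal/mol on the way from the gas phase into the SMD (solvation model based on density) continuum model of acetonitrile, at B3LYP-D3(BJ)/def2-SVP, in electronic energy: the two values count as about the same.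

That leaves where the step leads, the six-membered ring holding O9. The step has a reaction energy of -15.5 kcal/mol between the minima at the two ends of the path, in electronic energy at B3LYP-D3(BJ)/def2-SVP in the gas phase. The ring closure shows a reaction energy of -18.3 kcal/mol between the minima at the two ends of the path, in electronic energy at ωB97M-V/def2-TZVP//B3LYP-D3(BJ)/def2-SVP in the gas phase.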